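The forecaster pictured `[C@@H]1(C)[CH:2][N:3](CCC1)c1nc(ncc1F)-c1cc(-c2nocc2)n(n1)Cc1ccccc1F.[CH:5](C#N)=[CH2:9]>>c1(-c2cc(-c3ncc(c(n3)[N:3]3[C@H:2]([CH2:9][CH:5]C#N)[C@@H](C)CCC3)F)nn2Cc2ccccc2F)ccon1` as a nucleophilic alpha-amino radical at C2 attacking the open terminal carbon C9 of an electron-poor alkene. As drawn, the step is an attack of a carbon radical on an alkene with an acceptor group. N3 carries the fluorinated pyrimidine ring, and C5 carries the cyano group. The forecaster reasoned that the lone pair on N3 would feed the singly occupied orbital at C2, which should make the radical nucleophilic. Charge transfer toward the nitrile side should stabilise the transition state, and attack at the unsubstituted C9 should add no penalty on the alkene side. The electron-poor ring on N3 was thought to draw away part of that lone pair, so the radical would be less nucleophilic. The alkene should approach C2 from the face opposite the methyl group, and the aryl-amine unit should twist somewhat. The forecaster expected a clearly exothermic step because a carbon-carbon sigma bond would replace a pi bond. Part of the stabilisation at C2 would be lost, and the cyano group would stabilise the new radical on C5. The forecaster concluded that the transition state would be early, with a long forming bond C2-C9. The electronic barrier should be small. The forecaster assumed a further free-energy penalty because soft modes between the partners would stiffen at the saddle point.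

Behind both energies and geometries stands OrbMol v2, a neural network potential. In what comes next, barriers start from the complex of both partners, in gas-phase free energy (298 K, 1 atm, low modes after Grimme). The calculation finds a 7.8 kcal/mol barrier. The blind forecast of 7.0 kcal/mol for the barrier lies 0.8 kcal/mol under the calculated value. The step itself carries a reaction energy that comes to -16.5 kcal/mol between the two end minima. The barrier counts from one conformer and arrangement of the partners, and a lower one is not ruled out.

The structures on the two sides and the saddle point between them can now be set next to each other, bond by bond. The alkene bond of the acrylonitrile comes first, with C9-C5 at 1.33 Å at the path's start, C9-C5 measuring 1.36 Å in the transition structure and C9-C5 measuring 1.49 Å at the product end of the path. The ring bond at the radical carbon of the substrate appears with N3-C2 of length 1.38 Å at the reactant end of the path, N3-C2 measuring 1.39 Å in the transition structure and N3-C2 measuring 1.47 Å at the path's product end. The remaining question concerns the new bond between the two partners, C2-C9. The product has C2-C9 measuring 1.56 Å at the product end of the path. The transition state has a C2-C9 distance of 2.26 Å at the transition state; the guess of 2.34 Å for C2-C9 is 0.08 Å longer than the calculated value. The potential approximates ωB97M-V in def2-TZVPD.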